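Exam question: in `C[O:3][CH2:5][C:4](C)(N)[CH2:7]O>>C[O:3][C:4](C)(N)[CH2:5][CH2:7]O`, where C5-C7 and C4-O3 form and C4-C7 and C5-O3 break, how high is the barrier of the step?

The steps of one class all share one pattern of changing bonds between the same elements; in this step a carbon-carbon bond forms, a carbon-oxygen bond forms, a carbon-carbon bond breaks and a carbon-oxygen bond breaks; the members are steps that start from one molecule, taken from two public data sets and computed anew. The class takes in which changing bonds share an atom and leaves out all else in a structure; in size the members go up to 10 non-hydrogen atoms.

The reactant is an open-chain amino alcohol that carries a methyl ether at one end. O3 bears a methyl group and is bonded to C5, a methylene carbon. C5 is bonded to C4, a carbon with four non-hydrogen neighbours: C5, C7, a methyl group and an amino group. C7 is a methylene carbon that bears the hydroxyl group. On one side of the step, C4-C7 breaks and C5-C7 forms, which moves C7 from C4 onto C5. On the other side, C5-O3 breaks and C4-O3 forms, which moves O3 from C5 onto C4. Each of the atoms C4, C5, C7 and O3 stands in two of the changing bonds, and at the saddle point these reacting atoms form a ring of four atoms. In the product, C4 bears the methoxy oxygen O3 and the amino group on one carbon, and C5 bears C7 and is the start of a two-carbon chain that ends in the hydroxyl group.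

One level throughout, B3LYP-D3(BJ)/def2-SVP, gas phase, geometries and harmonic frequencies included; in this class one molecule passes through the saddle point; each barrier is taken from the minimum at the reactant end of the path. To the electronic barrier is added the change in zero-point energy, the energy that a molecule's vibrations keep even at absolute zero. This step's barrier: 87.5 kcal/mol in electronic energy, 82.5 kcal/mol with zero-point energy; the correction is -5.0 kcal/mol. Among 92 steps of this class the correction runs from -5.2 kcal/mol to -3.1 kcal/mol in four cases of five, with -4.3 kcal/mol as its median; the step told here lies inside that range. For a further step of the class: its electronic barrier less 4.3 kcal/mol, margin 1.2 kcal/mol: enough in at least four of five counted steps. Here: 87.5 kcal/mol less 4.3 kcal/mol leaves 83.2 kcal/mol, against 82.5 kcal/mol computed: 0.7 kcal/mol apart, inside the margin.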